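The question is which bonds change in the step `[O-:1][c:8]1c(cccc1C)-c1oc(nn1)-c1ccccc1N.c1cc(ccc1[CH2:5][Br:6])F>>Fc1ccc([CH2:5][O:1][c:8]2c(cccc2C)-c2nnc(o2)-c2ccccc2N)cc1.[Br-:6]`, what its transition state looks like, and what the step costs.

In the substrate the anionic oxygen O1 sits on the ring carbon C8, and the two ring carbons next to C8 carry a methyl group and an oxadiazole ring, which in turn bears an aminophenyl group. In the fluorobenzyl bromide the methylene carbon C5 carries Br6 and a benzene ring with fluorine para to C5. What happens here is a substitution of halide by an aryloxide. Reading the two sides of the drawing, O1-C5 forms and C5-Br6 breaks, and Br6 appears as bromide in the products. C5 is the one atom in both changing bonds.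

How long are these two bonds at the transition state, and how far has each changed there? On the two sides of the step, the optimised structures carry a C5-Br6 distance of 1.99 Å at the reactant end of the path and an O1-C5 distance of 1.45 Å at the end of the path. Against these, the calculation places O1-C5 at 2.06 Å and C5-Br6 at 2.53 Å in the transition structure. To put the bonds on a scale, note that the charges and the Wiberg bond orders stem from GFN2-xTB. The two reacting bonds appear as O1-C5 with a bond order of 0.30 in the transition state and C5-Br6 with a bond order of 0.44. What of the bond from O1 to its ring carbon, drawn single on both sides? The computed structure shows C8-O1 with a bond order of 1.30.

Which partner gives up electrons? In the calculation, the substrate has given up charge at the saddle point, and the fluorobenzyl bromide has taken up charge at the transition state.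

What remains is the height of the step. The source of both energies and geometries is OrbMol v2 (a neural network potential). For that height, gas-phase electronic energy is meant, measured from the partners' complex, save where noted. The calculation gives a barrier of 14.9 kcal/mol. One starting conformer underlies the barrier. The potential approximates ωB97M-V with def2-TZVPD.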